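Let us put the step on the board: `CCOC(C)(C)[C:6]#[CH:8].C1CO[BH:3]O1>>CCOC(C)(C)[C:6](=[CH2:8])[B:3]1OCCO1`. Two bonds have to be made, C6-B3 and C8-H3, and one has to be broken, B3-H3. Let us read the two partners slowly. C6 is joined to a carbon that carries two methyl groups and an ethoxy group. C8 is the end of the alkyne and has a hydrogen of its own. B3 sits in a five-membered ring with two oxygens and two carbons, and H3 is the one hydrogen on that boron. On the right of the arrow, B3 stands on C6 and the former H3 stands on C8. C6-C8 is drawn triple on the left and double on the right, and C8 has become a methylene end.

The step drawn here, read from left to right, is a hydroboration of an alkyne by a free monomeric borane, boron and hydrogen adding to one side over four centres.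

Now for the calculation behind this picture. The saddle point and the minima on both sides are optimised at B3LYP-D3(BJ)/def2-SVP in the gas phase, and every other level we look at today is a single point on those structures. We have two questions on the board. How high does this saddle point stand? And how far does that number differ from one level to the next?

Unless something else is named, an energy here is an electronic energy at B3LYP-D3(BJ)/def2-SVP in the gas phase and a barrier is counted from the separated molecules. Our starting entry is a barrier of 28.7 kcal/mol above the separated molecules, in electronic energy at B3LYP-D3(BJ)/def2-SVP in the gas phase. We keep the structures and change the level, and the calculation gives a barrier of 29.2 kcal/mol above the separated molecules, in electronic energy at M06-2X/6-31G(d)//B3LYP-D3(BJ)/def2-SVP in the gas phase. The next single point brings a barrier of 22.6 kcal/mol above the separated molecules, in electronic energy at PBE0-D3(BJ)/def2-SVP//B3LYP-D3(BJ)/def2-SVP in the gas phase. Our third single point comes out at a barrier of 32.1 kcal/mol above the separated molecules, in electronic energy at ωB97X-D/def2-TZVP//B3LYP-D3(BJ)/def2-SVP in the gas phase.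

Let us write the product side in a column of its own, in the same order of levels. We begin with a -53.1 kcal/mol reaction energy between the separate, relaxed molecules of the two sides, in electronic energy at B3LYP-D3(BJ)/def2-SVP in the gas phase. Beneath it goes a -52.2 kcal/mol reaction energy between the separate, relaxed molecules of the two sides, in electronic energy at M06-2X/6-31G(d)//B3LYP-D3(BJ)/def2-SVP in the gas phase. The next line carries a -57.6 kcal/mol reaction energy between the separate, relaxed molecules of the two sides, in electronic energy at PBE0-D3(BJ)/def2-SVP//B3LYP-D3(BJ)/def2-SVP in the gas phase. The column closes with a -49.6 kcal/mol reaction energy between the separate, relaxed molecules of the two sides, in electronic energy at ωB97X-D/def2-TZVP//B3LYP-D3(BJ)/def2-SVP in the gas phase.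

Back to the saddle point, then, and to the barrier alone. Which way does each entry lie from the one at the geometry's own level, and by how much? We take the levels one at a time. From B3LYP-D3(BJ)/def2-SVP to M06-2X/6-31G(d)//B3LYP-D3(BJ)/def2-SVP the barrier, counted from the separated molecules, moves by 0.5 kcal/mol: the two values count as about the same; both barriers are in electronic energy in the gas phase. On the next line, from B3LYP-D3(BJ)/def2-SVP to PBE0-D3(BJ)/def2-SVP//B3LYP-D3(BJ)/def2-SVP the barrier, counted from the separated molecules, falls by 6.1 kcal/mol; both barriers are in electronic energy in the gas phase. And on the last line of the board, from B3LYP-D3(BJ)/def2-SVP to ωB97X-D/def2-TZVP//B3LYP-D3(BJ)/def2-SVP the barrier, counted from the separated molecules, rises by 3.4 kcal/mol; both barriers are in electronic energy in the gas phase.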